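`CC(C)O[c:1]1[n:10][n:11][cH:7][n:2][n:5]1.C[C:6]#[CH:4]>>CC(C)O[C@@:1]12[N:10]=[N:11][C@@H:7]([N:2]=[N:5]1)[C:6](C)=[CH:4]2`

`Br[c:1]1[n:10][n:11][cH:7][n:2][n:5]1.C[C:6]#[CH:4]>>C[C:6]1=[CH:4][C@:1]2(Br)[N:10]=[N:11][C@H:7]1[N:2]=[N:5]2`

The two reactions shown share their class: either one, taken from left to right as drawn, is a Diels-Alder reaction of an azine with an alkyne.

The isopropoxy member and the bromo member share the alkyne on the left-hand side, with its methyl group on C6 and its hydrogen on C4. They also share the azine ring, six atoms in the order C1, N10, N11, C7, N2, N5, with a hydrogen on C7. Each left-hand side is these two separate molecules; each right-hand side is one bridged bicyclic molecule. Two bonds form in both reactions: C1-C4 and C7-C6. No bond between two atoms is gone; the other changes are changes of bond order. C4-C6, a triple bond on the left-hand side, is a double bond on the right-hand side. In the azine ring, C1-N10, C1-N5, N11-C7 and N2-C7 each drop to a single bond, while N10-N11 and N5-N2 each rise to a double bond. C1 and C7 are now the two bridgeheads, linked by three two-atom bridges: N10-N11, N5-N2 and C4-C6. The one group that is changed is the substituent on C1: an isopropoxy group, attached through its oxygen, in the isopropoxy member, and a bromine atom in the bromo member. On both sides of each reaction, that group sits directly on C1, one of the atoms whose bonds change.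

The same structures, those optimised in the gas phase, are used in both media; only the medium changes; the reaction energies stay electronic and at B3LYP-D3(BJ)/def2-SVP; either member's reaction energy is a difference between the separate, relaxed molecules of the two sides: right-hand side less left-hand side; a difference of 1.0 kcal/mol or less is too close to call; above that, the lower reaction energy is the more negative or less positive one.

Taken in the gas phase, the reaction energy is -34.5 kcal/mol in the isopropoxy member's case and -39.5 kcal/mol in the bromo member's: a difference of 5.0 kcal/mol, and the bromo member lies lower.

In a conductor-like polarizable continuum model of acetonitrile, -30.5 kcal/mol is computed as the reaction energy of the isopropoxy member, -36.7 kcal/mol as that of the bromo member: a difference of 6.2 kcal/mol, and the bromo member lies lower.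

The difference, the bromo member's reaction energy less the isopropoxy member's, is what a formal exchange would cost or give: the bromo member's reaction forwards together with the isopropoxy member's backwards.

The isopropoxy member's reaction energy shifts by +4.0 kcal/mol between the gas phase and the conductor-like model of acetonitrile; the bromo member's shifts by +2.8 kcal/mol; the difference between the two changes by 1.2 kcal/mol, from -5.0 kcal/mol to -6.2 kcal/mol.

For this class the count runs over 100 pairs, which draw on 84 reactions: signs aside, the median is 3.2 kcal/mol for a reaction energy's shift and 0.4 kcal/mol for a difference's change, and 0.7 kcal/mol bounds the change in eight pairs out of ten; for the 82 pairs that can be ranked in the gas phase, the ranking in the conductor-like model of acetonitrile is the same in 74, reversed in none and too close to call in 8; the pairs counted for the class include this pair.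

Looking ahead to the next pair of this class, take the difference as it stands in the gas phase and use that value in the conductor-like model of acetonitrile: eight pairs out of ten stay within 0.7 kcal/mol; in 74 of the 82 ranked pairs the lower member stays the same; one reaction energy alone shifts by 3.2 kcal/mol in the median, at least double the 0.4 kcal/mol of a difference; what is measured is the change of medium, not the error of the continuum model.

For this pair the rule is off by 1.2 kcal/mol, a miss outside the 0.7 kcal/mol that covers eight pairs in ten; the bromo member stays the lower member, in the gas phase and in the conductor-like model of acetonitrile.

How often such an estimate holds was counted on some computed cases of the class; for further cases it may hold less often.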